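`C/[C:1](O)=[C:9](/N)[CH2:5][CH:6]=O`

Two bonds carry this step: C1-C6 forms and C5-C6 breaks. In the reactant `C/[C:1](O)=[C:9](/N)[CH2:5][CH:6]=O` the formyl carbon C6 hangs on the methylene carbon C5, and C5 is joined to C9, the carbon that bears the amino group. C9 in turn is doubly bonded to C1, which bears a methyl group and a hydroxyl group. In the product `C[C@:1](O)([CH:6]=O)[C:9](N)=[CH2:5]` the formyl group stands on C1, which now has four different substituents and is a stereocentre. The double bond moves along the chain in the same step: C1-C9 drops to a single bond, and C5-C9 rises to a double bond, so that C5 ends as a terminal methylene carbon. The formyl group thus passes from one end of a three-carbon unit to the other, a shift across C5, C9 and C1. At the saddle point the reacting atoms C1, C9, C5 and C6 form a ring of four atoms.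

The saddle point and the minima on both sides of it were optimised at B3LYP-D3(BJ)/def2-SVP in the gas phase; every other level enters as a single point on those structures. How high is the barrier for carrying a formyl group through such a ring, and how do the two ends of the path stand to each other in energy? By how much does each answer differ from one level to another? A convention comes before any energy: barriers are counted from the minimum at the reactant end of the path; unless something else is named they are given in electronic energy, in the gas phase, at B3LYP-D3(BJ)/def2-SVP. For the geometry's own level the calculation finds a 44.0 kcal/mol barrier in electronic energy above the minimum at the reactant end of the path at B3LYP-D3(BJ)/def2-SVP in the gas phase. The two minima are linked by a reaction energy in electronic energy between the minima at the two ends of the path at B3LYP-D3(BJ)/def2-SVP in the gas phase that comes to 0.4 kcal/mol.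

The nearest level by name keeps the basis set and leaves out the dispersion correction. On the same structures it yields a 44.4 kcal/mol barrier in electronic energy above the minimum at the reactant end of the path at B3LYP/def2-SVP//B3LYP-D3(BJ)/def2-SVP in the gas phase, along with a reaction energy in electronic energy between the minima at the two ends of the path at B3LYP/def2-SVP//B3LYP-D3(BJ)/def2-SVP in the gas phase that comes to 1.3 kcal/mol. As for the shift, in electronic energy in the gas phase, the change from B3LYP-D3(BJ)/def2-SVP to B3LYP/def2-SVP//B3LYP-D3(BJ)/def2-SVP moves the barrier, counted from the minimum at the reactant end of the path, by 0.3 kcal/mol, which counts as about the same.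

The two remaining levels share another basis set. One of them returns a 44.7 kcal/mol barrier in electronic energy above the minimum at the reactant end of the path at M06-2X/def2-TZVP//B3LYP-D3(BJ)/def2-SVP in the gas phase, and beside it a reaction energy in electronic energy between the minima at the two ends of the path at M06-2X/def2-TZVP//B3LYP-D3(BJ)/def2-SVP in the gas phase that comes to 0.4 kcal/mol. Against the geometry's own level, in electronic energy in the gas phase, the change from B3LYP-D3(BJ)/def2-SVP to M06-2X/def2-TZVP//B3LYP-D3(BJ)/def2-SVP moves the barrier, counted from the minimum at the reactant end of the path, by 0.7 kcal/mol, which counts as about the same.

The other one has a 45.1 kcal/mol barrier in electronic energy above the minimum at the reactant end of the path at ωB97M-V/def2-TZVP//B3LYP-D3(BJ)/def2-SVP in the gas phase. For the two ends of the path it comes with a reaction energy in electronic energy between the minima at the two ends of the path at ωB97M-V/def2-TZVP//B3LYP-D3(BJ)/def2-SVP in the gas phase that comes to -0.1 kcal/mol. Here, in electronic energy in the gas phase, the change from B3LYP-D3(BJ)/def2-SVP to ωB97M-V/def2-TZVP//B3LYP-D3(BJ)/def2-SVP raises the barrier, counted from the minimum at the reactant end of the path, by 1.1 kcal/mol.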